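`[CH2:2]=[CH2:8].C[CH2:9][O:3][CH:1]=O`

Bonds first. C2-H9 forms and C8-C1 forms. H9-C9 breaks and C1-O3 breaks. That is my whole ledger, and I commit to it.

Now the molecules. One partner is `[CH2:2]=[CH2:8]`, two methylene ends joined by a double bond. The other is `C[CH2:9][O:3][CH:1]=O`. In it C9 carries H9 and a methyl group, O3 links C9 to C1, and C1 is the formyl carbon.

I walk the change through. C8 takes the formyl carbon C1. C2 takes H9 from C9. C8-C2 drops to a single bond. O3 is cut off from C1 and stays on C9. C9-O3 rises to a double bond. What comes out is `C[CH:9]=[O:3]` and `O=[CH:1][CH2:8][CH3:2]`.

I trace the reacting atoms: C2, H9, C9, O3, C1, C8, and back to C2. At the saddle point they form a ring of six atoms.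

The saddle point and the minima on both sides were optimised at B3LYP-D3(BJ)/def2-SVP. Every other level is a single point on those geometries.

My questions. How high is the barrier at the level of the geometries? What does each other level do to that number? What does the dispersion term contribute?

I need a convention before any energy: what follows is electronic energy at B3LYP-D3(BJ)/def2-SVP in the gas phase wherever nothing else is named, with each barrier counted from the separated molecules.

Shifts come next, level by level. I start with the dispersion term, where the calculation says that at B3LYP-D3(BJ)/def2-SVP, in electronic energy, the D3(BJ) dispersion term lowers the barrier, counted from the separated molecules, by 4.9 kcal/mol.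

Next level. Going from B3LYP-D3(BJ)/def2-SVP to M06-2X/def2-TZVP//B3LYP-D3(BJ)/def2-SVP, in electronic energy in the gas phase, raises the barrier, counted from the separated molecules, by 7.6 kcal/mol.

One level is left. Going from B3LYP-D3(BJ)/def2-SVP to ωB97M-V/def2-TZVP//B3LYP-D3(BJ)/def2-SVP, in electronic energy in the gas phase, raises the barrier, counted from the separated molecules, by 8.5 kcal/mol.

Now the barriers themselves, in the same order. The starting value is a 50.5 kcal/mol barrier in electronic energy above the separated molecules at B3LYP-D3(BJ)/def2-SVP in the gas phase.

On the same geometries I then get a 55.4 kcal/mol barrier in electronic energy above the separated molecules at B3LYP/def2-SVP//B3LYP-D3(BJ)/def2-SVP in the gas phase.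

The next entry comes out as a 58.1 kcal/mol barrier in electronic energy above the separated molecules at M06-2X/def2-TZVP//B3LYP-D3(BJ)/def2-SVP in the gas phase.

The list of barriers closes with a 59.0 kcal/mol barrier in electronic energy above the separated molecules at ωB97M-V/def2-TZVP//B3LYP-D3(BJ)/def2-SVP in the gas phase.

What about the two sides of the step? I begin with a reaction energy in electronic energy between the separate, relaxed molecules of the two sides at B3LYP-D3(BJ)/def2-SVP in the gas phase that comes to -3.3 kcal/mol.

On the same geometries there is a reaction energy in electronic energy between the separate, relaxed molecules of the two sides at B3LYP/def2-SVP//B3LYP-D3(BJ)/def2-SVP in the gas phase that comes to -3.3 kcal/mol.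

Then comes a reaction energy in electronic energy between the separate, relaxed molecules of the two sides at M06-2X/def2-TZVP//B3LYP-D3(BJ)/def2-SVP in the gas phase that comes to -1.1 kcal/mol.

The remaining entry is a reaction energy in electronic energy between the separate, relaxed molecules of the two sides at ωB97M-V/def2-TZVP//B3LYP-D3(BJ)/def2-SVP in the gas phase that comes to -3.1 kcal/mol.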